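`CC[C:3]#[N+:7][N-:6]C.OC[C:1]#[CH:8]>>CC[c:3]1[n:7][n:6](C)[c:1](CO)[cH:8]1`

`CC[C:3]#[N+:7][N-:6]C.c1csc([C:1]#[CH:8])c1>>CC[c:3]1[n:7][n:6](C)[c:1](-c2cccs2)[cH:8]1`

One class holds both reactions shown: taken from left to right as drawn, either one is a 1,3-dipolar cycloaddition of a nitrile imine to an alkyne.

Same in both: the left-hand side holds the nitrile imine, an open chain C3-N7-N6 with an ethyl group on C3, a methyl group on N6, a triple bond between C3 and N7, a formal plus on N7 and a formal minus on N6. Its partner is a terminal alkyne, with a triple bond between C1 and C8 and a hydrogen on C8. The right-hand side is one molecule, built on a five-membered ring of C3, N7, N6, C1 and C8. Two new bonds close that ring: C3-C8 and N6-C1. The right-hand side has neither triple bond: C3-N7 and C8-C1 stand there as ring bonds, and the formal charges on N7 and N6 are gone. The changed group: the hydroxymethyl member carries a hydroxymethyl group on C1, the 2-thienyl member a 2-thienyl group, a five-membered sulfur ring joined through the carbon next to sulfur. On the left-hand side this group sits directly on C1, an alkyne carbon whose bonds change. On the right-hand side it sits on the same atom, now a ring carbon bonded to N6 and C8.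

The reaction energies compared are electronic ones, from the single level B3LYP-D3(BJ)/def2-SVP; reactants and products keep their gas-phase structures, and the solvent model is applied to these in a single-point calculation; which member has the lower, that is the more negative, reaction energy is said only for differences above 1.0 kcal/mol; a reaction energy is, for both members, the difference between the separate, relaxed molecules of the two sides, left-hand side subtracted from right-hand side.

The reaction energies in the gas phase are -114.9 kcal/mol (the hydroxymethyl member) and -110.9 kcal/mol (the 2-thienyl member); the two differ by 4.0 kcal/mol, with the hydroxymethyl member the lower.

In a conductor-like polarizable continuum model of acetonitrile the hydroxymethyl member shows a reaction energy of -112.1 kcal/mol, the 2-thienyl member one of -108.9 kcal/mol: the hydroxymethyl member is lower in reaction energy by 3.2 kcal/mol.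

On paper, the 2-thienyl member's reaction forwards and the hydroxymethyl member's backwards add up to an exchange, whose energy is the 2-thienyl member's reaction energy less the hydroxymethyl member's.

Between the gas phase and the conductor-like model of acetonitrile the shifts in reaction energy are +2.8 kcal/mol for the hydroxymethyl member, +2.0 kcal/mol for the 2-thienyl member; with its sign, the difference is +4.0 kcal/mol before and +3.2 kcal/mol after the change, 0.8 kcal/mol apart.

For this class the count runs over 190 pairs, which draw on 199 reactions: 0.6 kcal/mol is the median size of a difference's change, 1.4 kcal/mol that of a reaction energy's shift; in eight pairs out of ten the change is 1.3 kcal/mol or less; 136 pairs can be ranked in the gas phase, and in the conductor-like model of acetonitrile the ranking is unchanged in 119, reversed in none and lost, as too close, in 17; this pair is one of the pairs counted for the class.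

If a further pair from the class is to be judged, take the difference in the conductor-like model of acetonitrile to be its value in the gas phase: within 1.3 kcal/mol of that value eight times out of ten; the ranking is kept in 119 of 136 ranked pairs; one reaction energy alone shifts by 1.4 kcal/mol in the median, at least double the 0.6 kcal/mol of a difference; agreement between the two settings is counted; the accuracy of the continuum model is a separate matter.

For this pair the rule is off by 0.8 kcal/mol, a miss within the 1.3 kcal/mol that covers eight pairs in ten; the hydroxymethyl member stays the lower member, in the gas phase and in the conductor-like model of acetonitrile.

How often such an estimate holds was counted on some computed cases of the class; for further cases it may hold less often.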